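Notes to self, for when I come back to this one. Start at the reactant end of the path, before any bond has started to change, with the whole step as drawn: `FC(F)(F)OC/[C:6](=[O+:2]/[O-:4])[CH2:5]OC(F)(F)F>>FC(F)(F)OC/[C:6]([O:2][OH:4])=[CH:5]\OC(F)(F)F`. As drawn, from left to right, this step is a 1,4-shift of a hydrogen from the syn alkyl group of a carbonyl oxide to its end oxygen.

Now the reactant, atom by atom. The left side is a carbonyl oxide. Its carbonyl carbon is C6, double-bonded to O2, and O2 is single-bonded to the end oxygen O4. Formal charges as drawn: plus on O2, minus on O4, with no net charge on the molecule. C6 has two further neighbours: C5 and a methylene carbon that bears no label. C5 is a methylene carbon too, and each of the two carries a trifluoromethoxy group through its oxygen. The plain structure therefore has two identical arms on C6, and the labels tell them apart. C5 holds H5, one other hydrogen, the oxygen of its trifluoromethoxy group, and C6.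

What has to happen, read off the two sides: H5 moves from carbon to oxygen. H5-C5 breaks. H5-O4 forms. That is the list of bonds made and lost as drawn: one forms, one breaks. The other changes are in the drawn bond orders. C5-C6 rises to a double bond. C6-O2 drops to a single bond. The formal charges on O2 and O4 are gone on the right side.

The right side is a hydroperoxide: O2 is bonded to C6, O4 to O2, and the former H5 to O4. C5 now holds one hydrogen, its trifluoromethoxy group and the double bond to C6. C6 keeps the unlabelled methylene arm with its trifluoromethoxy group, and it bears the hydroperoxy group through O2. So one trifluoromethoxy group stands directly on C5, the carbon that gives up H5, and the other stands on the methylene carbon next to C6.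

The reacting atoms are C5, C6, O2, O4 and H5. A path runs from the saddle point down to both of these ends. The thing to pin down: at the saddle point, how far have H5-O4 and H5-C5 come?

Counted from the minimum at the reactant end of the path, the energies are electronic, at B3LYP-D3(BJ)/def2-SVP in the gas phase; how far a bond has come is measured by the share made of its change in Wiberg bond order from end to end of the path. 15.6 kcal/mol is the barrier, -18.8 kcal/mol the reaction energy. At the saddle point H5-O4 measures 1.37 Å (bond order 0.37) and H5-C5 measures 1.34 Å (bond order 0.49). 43%: so far, on the mean, the two forming and breaking bonds have come at the saddle point; over 54 steps of the class, computed alike, the median is 44%, and the middle eight tenths run from 42% to 48%: this step lies at the lower edge of that span, within a point of its end. Of these steps the half with a reaction energy of -17.3 kcal/mol or under has its saddle points at a median of 43%, the other half at 46%: 3 points apart, the more downhill half the less far along, but step by step the tie is weak (a correlation of +0.27 between reaction energy and progress; under +0.50): in this class the two halves do not part clearly; this step is of the more downhill half. From class to class: of the 167 classes computed alike, the third whose median reaction energies are the most downhill (-107.9 kcal/mol to -35.0 kcal/mol) has its classes' saddle points at a median of 26%, the middle third 39%, the third at the uphill end (-7.8 kcal/mol to +38.4 kcal/mol) 51%; this step's class, at -17.3 kcal/mol, is of the middle third; for related steps textbooks know this direction, the more downhill the earlier the saddle point, as the Hammond postulate. In this step's class the bonds have come within 4 points of the class's median in eight of ten or more of the steps: so much to allow for on a next step of the class.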